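In `O=S(=O)(c1ccccc1)[CH:6]=[N+:7]=[N-:8].FC(F)[C:9]#[CH:5]>>O=S(=O)(c1ccccc1)[C@H:6]1[N:7]=[N:8][C:9](C(F)F)=[CH:5]1`, the bonds that have to be made are C6-C5 and N8-C9, and no bond is drawn as breaking outright. The step drawn here, read from left to right, is a 1,3-dipolar cycloaddition of a diazo compound to an alkyne. The diazo partner, `[N-:8]=[N+:7]=[CH:6]S(=O)(=O)c1ccccc1`, has a chain of three atoms: C6, N7 and N8. C6 carries one hydrogen and a phenylsulfonyl group, whose sulfur holds two oxygens and a phenyl ring. N7 bears the formal positive charge, and N8, the end of the chain, bears the formal negative charge. The alkyne, `[CH:5]#[C:9]C(F)F`, contributes two atoms. C5 is its terminal carbon and carries one hydrogen, while C9 carries the difluoromethyl group, a carbon with one hydrogen and two fluorines. The ends of the three-atom chain are paired with the two alkyne carbons in one particular way: C6, the carbon with the sulfonyl group, bonds to C5, the carbon with the hydrogen, and N8 bonds to C9, the carbon with the difluoromethyl group. In the same step, C6-N7 drops to a single bond, and C5-C9, a triple bond in the alkyne, becomes a double bond. N8-N7 is drawn as a double bond on both sides of the arrow. The product, `O=S(=O)(c1ccccc1)[C@@H:6]1[CH:5]=[C:9](C(F)F)[N:8]=[N:7]1`, is a neutral ring of five atoms that carries no formal charges. In this ring, C6 has four single bonds and is drawn with a defined configuration, and C5 keeps its hydrogen. Both barriers are electronic energies in the gas phase, counted from the separated molecules, on geometries from B3LYP-D3(BJ)/def2-SVP. This step's barrier reads 7.9 kcal/mol at B3LYP-D3(BJ)/def2-SVP and 12.4 kcal/mol at B3LYP-D3(BJ)/def2-TZVP, a move by +4.5 kcal/mol. The 226 steps of its class computed alike show +2.8 kcal/mol in the median for that change, eight of ten between +1.8 kcal/mol and +4.6 kcal/mol: this step lies inside that span. A next step of this class computed alike: its barrier at B3LYP-D3(BJ)/def2-SVP plus the class's median, give or take 1.8 kcal/mol, is what to expect at B3LYP-D3(BJ)/def2-TZVP: it held in eight of ten or more of these steps. This step's own sum, 10.7 kcal/mol, misses its barrier at B3LYP-D3(BJ)/def2-TZVP by 1.7 kcal/mol: within the allowance.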